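`O=[N+]([O-])/[CH:5]=[CH:8]/[CH:2]=[CH2:1].CO/[CH:9]=[CH:4]/C=O`

The ring in which the bonds change holds six reacting atoms at the saddle point, C1, C2, C8, C5, C4 and C9, and the reaction that closes it is `O=[N+]([O-])/[CH:5]=[CH:8]/[CH:2]=[CH2:1].CO/[CH:9]=[CH:4]/C=O>>CO[C@@H:9]1[CH2:1][CH:2]=[CH:8][C@H:5]([N+](=O)[O-])[C@H:4]1C=O`. As drawn, from left to right, this step is a Diels-Alder reaction.

Which atoms meet, and what happens to the bonds between them? In `[CH2:1]=[CH:2]/[CH:8]=[CH:5]/[N+](=O)[O-]` the nitro group stands on C5, and C1 is the methylene end. In `CO/[CH:9]=[CH:4]/C=O` the methoxy group stands on C9 and the formyl group on C4. Two bonds form, C1-C9 and C5-C4. C2-C8 rises to a double bond, while C1-C2, C8-C5 and C9-C4 each drop to a single bond.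

What shape does the saddle point have, and where was it found? It is exo, with the formyl group as the reference group, and s-cis. The saddle point and the minima on both sides were optimised at B3LYP-D3(BJ)/def2-SVP, and every other level is a single point on those geometries.

How high is the barrier at each level? The level is B3LYP-D3(BJ)/def2-SVP in the gas phase, the energies are given in electronic energy and a barrier is counted from the separated molecules, unless something else is named. The calculation gives the step a barrier of 17.0 kcal/mol at B3LYP-D3(BJ)/def2-SVP in the gas phase, in electronic energy, above the separated molecules. Next comes a barrier of 16.9 kcal/mol at B3LYP-D3(BJ)/6-31G(d)//B3LYP-D3(BJ)/def2-SVP in the gas phase, in electronic energy, above the separated molecules. The third value is a barrier of 22.8 kcal/mol at B3LYP-D3(BJ)/def2-TZVP//B3LYP-D3(BJ)/def2-SVP in the gas phase, in electronic energy, above the separated molecules. A second functional enters with a barrier of 25.8 kcal/mol at ωB97X-D/def2-TZVP//B3LYP-D3(BJ)/def2-SVP in the gas phase, in electronic energy, above the separated molecules.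

What is the reaction energy at the same levels? The step as drawn comes out with a -35.9 kcal/mol reaction energy at B3LYP-D3(BJ)/def2-SVP in the gas phase, in electronic energy, between the separate, relaxed molecules of the two sides. Next comes a -34.5 kcal/mol reaction energy at B3LYP-D3(BJ)/6-31G(d)//B3LYP-D3(BJ)/def2-SVP in the gas phase, in electronic energy, between the separate, relaxed molecules of the two sides. The third value is a -26.1 kcal/mol reaction energy at B3LYP-D3(BJ)/def2-TZVP//B3LYP-D3(BJ)/def2-SVP in the gas phase, in electronic energy, between the separate, relaxed molecules of the two sides. The second functional brings a -34.6 kcal/mol reaction energy at ωB97X-D/def2-TZVP//B3LYP-D3(BJ)/def2-SVP in the gas phase, in electronic energy, between the separate, relaxed molecules of the two sides.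

How far does each single-point barrier stand from the one at the level of the geometry? Set against B3LYP-D3(BJ)/def2-SVP, B3LYP-D3(BJ)/6-31G(d)//B3LYP-D3(BJ)/def2-SVP moves the barrier, counted from the separated molecules, by 0.1 kcal/mol: the two values count as about the same; both barriers are in electronic energy in the gas phase. Taking the next basis set, set against B3LYP-D3(BJ)/def2-SVP, B3LYP-D3(BJ)/def2-TZVP//B3LYP-D3(BJ)/def2-SVP raises the barrier, counted from the separated molecules, by 5.8 kcal/mol; both barriers are in electronic energy in the gas phase. For the second functional, set against B3LYP-D3(BJ)/def2-SVP, ωB97X-D/def2-TZVP//B3LYP-D3(BJ)/def2-SVP raises the barrier, counted from the separated molecules, by 8.8 kcal/mol; both barriers are in electronic energy in the gas phase.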